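What sits on the reacting atoms? Read it off the drawing with me: `C[C:2]1=[CH:3][C@@H:7]2[C:5](=O)[O:1][C@H:4]1[CH:11]=[C:6]2c1ccc([N+](=O)[O-])cc1>>C[c:2]1[cH:3][cH:7][c:6](-c2ccc([N+](=O)[O-])cc2)[cH:11][cH:4]1.O=[C:5]=[O:1]`. The step drawn here, read from left to right, is a retro-Diels-Alder loss of carbon dioxide from the bicyclic adduct of a 2-pyrone and an alkyne.

Look at C7 and C4, the two bridgeheads of the adduct, and you find one hydrogen on each. C7 also carries the carbonyl carbon C5, and C4 carries the ring oxygen O1, with C5 and O1 joined to each other as the ester bridge. Which neighbours flank those bridgeheads? Next to C7 stand C6, which bears the nitrophenyl group, and C3, a ring carbon with one hydrogen. Next to C4 stand C2, which bears the methyl group, and C11, again with one hydrogen. The two other bridges are the double bonds C3-C2 and C6-C11, and you can count a six-membered carbon ring through C2, C3, C7, C6, C11 and C4.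

Which bonds change? C7-C5 and C4-O1 break. The ester bridge becomes carbon dioxide, in which O1-C5 rises to a double bond. What is new in the carbon ring? It is now a benzene ring: C7-C3, C7-C6, C2-C4 and C4-C11 gain double-bond character, and C3-C2 and C6-C11 become bonds of that benzene ring. C7 and C4 now each bear one hydrogen and no other group outside the ring.

B3LYP-D3(BJ)/def2-SVP, gas phase, for energies, geometries and harmonic frequencies alike; in this class one molecule passes through the saddle point, and both barriers count from the reactant at its lowest located minimum. To the electronic barrier is added the change in zero-point energy, the energy that a molecule's vibrations keep even at absolute zero. -1.7 kcal/mol: that is the correction of this step, whose barrier is 14.1 kcal/mol in electronic energy and 12.4 kcal/mol with zero-point energy. The class is counted over 356 steps: their median correction is -1.7 kcal/mol, and four in five of them fall between -1.9 kcal/mol and -1.5 kcal/mol; the step told here lies inside that range. Taking 1.7 kcal/mol off the electronic barrier of each of these steps gave the one with zero-point energy to within 0.2 kcal/mol in at least four cases in five: the margin to keep. On this step the rule predicts 12.4 kcal/mol, the calculation finds 12.4 kcal/mol, 0.0 kcal/mol away, inside the margin.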